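Notes to self on the fragmentation of `CC(C)CON`. The forecaster could see the drawn structures, the list of bonds that change, the method and the medium. It could see no energy, no distance and no bond order. The whole labelled step is `C[CH:8](C)[CH2:9][O:6][NH2:7]>>[H]/[N:7]=[O+:6]/[CH2-:9].C[CH2:8]C`.

What the drawing says is quickly told. H7 starts on N7 and ends on C8. C8-C9 breaks, N7-H7 breaks and C8-H7 forms. The isopropyl part leaves as `C[CH2:8]C`. What stays is `[H]/[N:7]=[O+:6]/[CH2-:9]`, drawn with a negative formal charge on C9, a positive formal charge on O6 and a double bond between N7 and O6. The reacting atoms H7, N7, O6, C9 and C8 make a ring of five atoms at the saddle point.

Now the forecaster's line of thought. The forecaster reasoned that the charged fragment has nothing to stabilise it, so that the products should lie high above the reactant. From that it expected a transition state that looks like the products, that is, a late one. In the forecaster's view C8-C9 should be stretched beyond a normal single bond. It expected C8-H7 to stand only somewhat above the length of a finished carbon-hydrogen bond. For the barrier, the forecaster argued that the instability of the charged fragment would be the main cost. It thought that the five-membered arrangement for the hydrogen transfer would add to that cost.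

Then the calculation, geometry first. At the start it gives a C8-C9 distance of 1.53 Å at the reactant end of the path and an N7-H7 distance of 1.02 Å. At the saddle point it gives C8-H7 at 1.38 Å and C8-C9 at 2.45 Å and N7-H7 at 1.32 Å at the transition state. For reference, the finished bond in propane shows a C8-H7 distance of 1.10 Å at the product end of the path.

Next question: how far has each bond changed? A convention is needed here: charges are IAO charges and bond orders are Wiberg bond orders in the IAO basis, at B3LYP-D3(BJ)/def2-SVP. By this measure, C8-C9 has covered 67% of the way to its product bond order at the transition state. For the hydrogen in flight, N7-H7 has covered 51% of the way to its product bond order, and C8-H7 has covered 49% of the way to its product bond order. On the two bonds to H7, N7-H7 and C8-H7 are about equally far along at the transition state. On the two breaking bonds, at the transition state, N7-H7 is less advanced than C8-C9. Over the set, on average the three forming and breaking bonds stand at 56% of their change in bond order at the transition state. The bond between C9 and O6 is drawn single on both sides, and the calculation gives it a C9-O6 bond order of 1.30. As for the course of the path, the path has a single stage.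

A look at the charges, to see where charge sits. C8 carries -0.09 e on C8 at the reactant end of the path and -0.24 e on C8 at the transition state. C9 carries -0.02 e on C9 at the reactant end of the path and -0.06 e on C9 at the transition state.

Now energies, and the convention for them: what follows is electronic energy at ωB97M-V/def2-TZVP on geometries from B3LYP-D3(BJ)/def2-SVP in the gas phase wherever nothing else is named, with each barrier counted from the minimum at the reactant end of the path. The calculation gives a barrier of 89.7 kcal/mol in electronic energy above the minimum at the reactant end of the path at ωB97M-V/def2-TZVP//B3LYP-D3(BJ)/def2-SVP in the gas phase. For the step from end to end it gives a reaction energy of 63.2 kcal/mol in electronic energy between the minima at the two ends of the path at ωB97M-V/def2-TZVP//B3LYP-D3(BJ)/def2-SVP in the gas phase. For a check across methods, on this one geometry the barrier in electronic energy above the minimum at the reactant end of the path in the gas phase comes to 82.3 kcal/mol at B3LYP-D3(BJ)/def2-SVP, 90.1 kcal/mol at M06-2X/def2-TZVP and 89.7 kcal/mol at ωB97M-V/def2-TZVP.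

Verdicts, item by item. On the character of the saddle point: the blind forecast that the transition state would be late does not hold: this is a central transition state. On the forming bond: the blind forecast of 1.35 Å for C8-H7 at the transition state came out 0.03 Å too short, which counts as a hit. On the carbon-carbon bond: the forecast of 2.25 Å for C8-C9 came out 0.20 Å too short. On the barrier: the blind forecast of 92.0 kcal/mol for the barrier in electronic energy above the minimum at the reactant end of the path at ωB97M-V/def2-TZVP//B3LYP-D3(BJ)/def2-SVP in the gas phase came out 2.3 kcal/mol too high.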